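`CC[C@@:3]1(c2cc(F)cc(F)c2)[CH2:1][C:5](=O)[O:4]1>>CC[C:3](c1cc(F)cc(F)c1)=[CH2:1].O=[C:5]=[O:4]`

`CC[C@@:3]1(c2ccco2)[CH2:1][C:5](=O)[O:4]1>>CC[C:3](c1ccco1)=[CH2:1].O=[C:5]=[O:4]`

The two reactions shown share their class: either one, taken from left to right as drawn, is a loss of carbon dioxide from a beta-lactone ([2+2] cycloreversion to an alkene).

Same in both members: the left-hand side is one molecule, a four-membered beta-lactone ring with an ethyl group on one ring carbon. Going round the ring: C3 with the ethyl group, the methylene carbon C1, the carbonyl carbon C5, the ring oxygen O4, then back to C3. Each right-hand side holds two molecules: carbon dioxide, built from C5, O4 and the carbonyl oxygen, and an alkene, built from C3, C1 and what they carry. Note for later: the ring is gone on the right. C1-C5 breaks and C3-O4 breaks. C1-C3 rises to a double bond, and that is the alkene's double bond. O4-C5 rises to a double bond, which leaves C5 doubly bonded to both oxygens.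

The one group that changes is the second substituent on C3: a 3,5-difluorophenyl ring in the 3,5-difluorophenyl member, a 2-furyl ring in the 2-furyl member. On the left-hand side it sits directly on C3, an atom whose bonds change, and C3 is a ring carbon of the lactone there. On the right-hand side it sits on that same atom, now an alkene carbon, so the group's attachment carbon is next to the new double bond. The two fluorines stand meta to that attachment carbon, further off. In the 2-furyl member the attachment carbon is bonded to the furan oxygen.

Right-hand side less left-hand side, taken between the separate, relaxed molecules of the two sides: that is either member's reaction energy; neither the kind of energy nor the level changes: each number is an electronic reaction energy at B3LYP-D3(BJ)/def2-SVP; structures are not part of the comparison: reactants and products are the gas-phase ones in both media; a difference of 1.0 kcal/mol or less is too close to call; above that, the lower reaction energy is the more negative or less positive one.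

The 3,5-difluorophenyl member has a reaction energy of -7.7 kcal/mol in the gas phase, the 2-furyl member one of -11.1 kcal/mol; the 2-furyl member's reaction energy is the lower of the two, by 3.4 kcal/mol.

The 3,5-difluorophenyl member's reaction energy in a conductor-like polarizable continuum model of acetonitrile amounts to -5.0 kcal/mol, the 2-furyl member's to -9.1 kcal/mol, so that the 2-furyl member lies 4.1 kcal/mol lower.

The 2-furyl member's reaction energy less the 3,5-difluorophenyl member's equals the energy of an exchange on paper, in which the 2-furyl member's reaction runs forwards and the 3,5-difluorophenyl member's backwards.

The step from the gas phase to the conductor-like model of acetonitrile changes the reaction energy of the 3,5-difluorophenyl member by +2.7 kcal/mol and that of the 2-furyl member by +2.0 kcal/mol; the difference was -3.4 kcal/mol and becomes -4.1 kcal/mol: a change of 0.7 kcal/mol.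

For 196 pairs from 106 reactions of the class, this change of medium shifts a reaction energy by 2.7 kcal/mol and the difference within a pair by 0.6 kcal/mol, median sizes; in eight pairs out of ten the difference changes by at most 1.0 kcal/mol; ranking is possible in the gas phase for 140 pairs: in the conductor-like model of acetonitrile the ranking comes out the same in 120, opposite in none, too close to call in 20; that count includes this pair.

On a further pair from this class, the difference in the gas phase serves as the estimate in the conductor-like model of acetonitrile, to within 1.0 kcal/mol eight times out of ten; the ranking is kept in 120 of 140 ranked pairs; one reaction energy alone shifts by 2.7 kcal/mol in the median, at least double the 0.6 kcal/mol of a difference; agreement between the two settings is counted; the accuracy of the continuum model is a separate matter.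

Carried over unchanged, this pair's difference would be off by 0.7 kcal/mol, within the 1.0 kcal/mol allowed; the 2-furyl member stays the lower member, in the gas phase and in the conductor-like model of acetonitrile.

How often such an estimate holds was counted on some computed cases of the class; for further cases it may hold less often.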